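The bonds at stake in `C/[CH:2]=[C:5](C)\[C:8](O)=[C:9](/N)O>>C[CH:2]1[C:9](N)(O)[C:8](O)=[C:5]1C` are C9-C2, C5-C2, C8-C9 and C8-C5. The bonds that change in this step: a carbon-carbon bond forms, a carbon-carbon single bond becomes a double bond and two carbon-carbon double bonds become single bonds; the members of its class, steps that start from one molecule, drawn from a public data set and recomputed here, share this pattern. For the class it counts which bonds change and which of them share an atom, nothing else in the molecule; no member has more than 10 non-hydrogen atoms.

The reactant is an open chain, a conjugated diene in which C2-C5 and C8-C9 are drawn as double bonds and C8-C5 as the single bond between them. C2 and C9 are the two ends of this diene. C2 bears a methyl group and a hydrogen atom, and C5 bears a methyl group. C8 bears a hydroxyl group, and C9 bears an amino group and a hydroxyl group on the same carbon. The new bond C9-C2 forms between the two ends of the chain. C5-C2 drops to a single bond, C8-C9 drops to a single bond, and C8-C5 rises to a double bond. The product `C[C:5]1=[C:8](O)[C:9](N)(O)[CH:2]1C` is a cyclobutene: new in it is a ring of four carbons, C2, C5, C8 and C9, whose one double bond is C8-C5. C2 and C9 are now saturated ring carbons, with the amino and hydroxyl groups sharing the ring atom C9.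

Electronic energies in the gas phase, barriers from the minimum at the reactant end of the path; both levels on geometries from B3LYP-D3(BJ)/def2-SVP. At B3LYP/def2-SVP this step's barrier is 43.9 kcal/mol, at B3LYP-D3(BJ)/def2-SVP 43.6 kcal/mol: a move by -0.3 kcal/mol. Over 388 steps of the class, computed alike, that change has a median of -0.5 kcal/mol; its middle eight tenths run from -1.2 kcal/mol to +0.1 kcal/mol: this step lies inside that span. A small median move, -0.5 kcal/mol: the allowance is what to mind; for a next step of this class computed alike, add the class's median to its barrier at B3LYP/def2-SVP and allow 0.7 kcal/mol either way for the barrier at B3LYP-D3(BJ)/def2-SVP: eight of ten or more of the counted steps lay inside. Left as it stands, this step's 43.9 kcal/mol at B3LYP/def2-SVP lies 0.3 kcal/mol from its barrier at B3LYP-D3(BJ)/def2-SVP; once the median is added the distance is 0.2 kcal/mol (the sum: 43.4 kcal/mol): within the allowance. This step is itself among the 388 steps counted.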